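Look first at what flanks the reacting atoms in this reaction: `[N-:4]=[N+:3]=[O:1].CC(C)N1C(=O)[CH:8]=[CH:5]C1=O>>CC(C)N1C(=O)[C@@H:8]2[O:1][N:3]=[N:4][C@@H:5]2C1=O`. As drawn, from left to right, this step is a 1,3-dipolar cycloaddition of nitrous oxide to an alkene. What sits on the alkene carbons? C8 and C5 each carry one hydrogen, and each is bonded to a carbonyl carbon of its own. The carbon-carbon double bond lies inside a five-membered imide ring, and the nitrogen of that ring bears an isopropyl group. And the other molecule? It is a chain of three atoms, with O1 at one end, N3 in the middle and N4 at the other end. As drawn, N3 carries a positive formal charge and N4 a negative one, and O1 and N4 carry no further atom. Which bonds change? Two bonds form: O1-C8 and N4-C5. C8-C5 drops to a single bond, and O1-N3 drops to a single bond as well. What do you see in the product? The formal charges are gone from the drawing, and a new ring closes onto the imide ring, sharing C8-C5 with it. Both C8 and C5 are drawn with defined stereochemistry. Every barrier is taken from the separated molecules; every barrier here is an electronic energy at B3LYP-D3(BJ)/def2-SVP; nothing was optimised in a solvent model: the gas-phase geometries are kept, and the energy in such a model is computed on them as they are. This step's barrier stands at 24.3 kcal/mol in a conductor-like polarizable continuum model of acetonitrile and at 23.2 kcal/mol in the SMD (solvation model based on density) continuum model of acetonitrile; the shift with the change of model is -1.1 kcal/mol. In the class as counted, 284 steps, the shift of the barrier has -1.5 kcal/mol as its median and -1.9 kcal/mol to -1.2 kcal/mol as the span of eight in ten; this step, itself counted, lies above that span. Turning to a further step of this class, take 1.5 kcal/mol off its barrier in the conductor-like model of acetonitrile to estimate the one in the SMD model of acetonitrile, in most cases within 0.4 kcal/mol, the farthest that the span runs from its median; the margin is as wide as the shift scatters in the class and says nothing of a model's accuracy. With this step's own numbers the rule reads 24.3 kcal/mol less 1.5 kcal/mol, or 22.8 kcal/mol, beside 23.2 kcal/mol computed in the SMD model of acetonitrile; the two lie 0.4 kcal/mol apart, inside the margin; the barrier in the conductor-like model of acetonitrile, left as it is, lies 1.1 kcal/mol from the value computed in the SMD model of acetonitrile; a step past the span's end nearer the median may still be inside the margin, which goes by the longer side.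

How often such an estimate holds was counted on some computed cases of the class; for further cases it may hold less often.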